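In `CC[N:7]=[N+:1]=[N-:4].CCO[C:9](C)=[CH2:3]>>CCO[C@@:9]1(C)[N:4]=[N:1][N:7](CC)[CH2:3]1`, two bonds have to be made and none is drawn as breaking outright: N7-C3 forms between the ethyl-bearing nitrogen of the azide and the methylene end of the alkene, and N4-C9 forms between the terminal nitrogen of the azide and the substituted carbon of the alkene. In the same step, C3-C9 drops to a single bond and N7-N1 drops to a single bond. One reactant is ethyl azide, a chain of three nitrogens: N7 carries the ethyl group, the central N1 has a formal positive charge, and the terminal N4 has a formal negative charge. The other reactant is an enol ether: C3 bears two hydrogens and no other group, while C9 carries a methyl group and, through oxygen, an ethyl group. What is new in the product is a ring of five atoms, in which the formal charges of the azide are gone, N7 bears three single bonds, and C9 is a stereocentre bearing N4, C3, the methyl group and the ethoxy group.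

35 reactions that we have computed ourselves make up a card (the numbers of one class's reactions, counted together) of this reaction's class: each is, as drawn, a 1,3-dipolar cycloaddition of an azide to an alkene; all of them pair an azide with 1,1-dicyanoethene or a 1,1-disubstituted alkene; for each the path counted is the one that bonds the substituted carbon of the alkene to the terminal nitrogen of the azide. Electronic energies throughout, at ωB97M-V/def2-TZVP//B3LYP-D3(BJ)/def2-SVP in the gas phase; barriers are measured from the separated molecules. The card's barriers have a median of 17.1 kcal/mol; eight of ten lie between 15.1 kcal/mol and 22.0 kcal/mol. Estimating each member by the median of all the others gives a mean absolute error of 2.6 kcal/mol, and 51% of the members come out within two kcal/mol. For this reaction the estimate, the median of the other members, is 16.9 kcal/mol. Calculated, this reaction's barrier is 26.1 kcal/mol. Held against the range that eight in ten of the card's barriers fill, this barrier lies over its upper end. The estimate missed by 9.2 kcal/mol, too low; that is larger than the card's mean error of 2.6 kcal/mol. At the saddle point, N7-C3 measures 1.92 Å to 2.16 Å in eight of ten of the card's reactions, 2.04 Å by the card's estimate and 2.12 Å in the calculation; N4-C9 measures 2.17 Å to 2.38 Å in eight of ten of the card's reactions, 2.27 Å by the card's estimate and 2.23 Å in the calculation. Of the two forming bonds, estimate and calculation have the same one as the longer: N4-C9.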